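A: The ring to start from is the one the reacting atoms form at the transition state, six atoms in a boat, in `COC(OC)/[CH:9]=[CH:7]/[CH2:6][O:4][C:2](C)=[CH2:8]>>COC(OC)[C@H:9]([CH2:8][C:2](C)=[O:4])[CH:7]=[CH2:6]`.

B: Walk me round those atoms from the structure.

A: Start at C9, which carries the dimethyl acetal carbon and is joined by a double bond to C7. C7 is bonded to the methylene carbon C6, and C6 to the ether oxygen O4. O4 is bonded to C2, and C2, which bears a methyl group, is joined by a double bond to the terminal methylene carbon C8.

B: Then the chain runs through six atoms from C9 to C8, and its two ends are unbonded in `C=C(C)OC/C=C/C(OC)OC`?

A: Yes. It is an allyl vinyl ether, and this step is a Claisen rearrangement.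

B: Which bond is new, and which is lost?

A: C8-C9 forms and joins the two ends of the chain. O4-C6 breaks and opens the chain at the oxygen.

B: That is one bond formed and one broken. What happens to the two double bonds?

A: C8-C2 drops to a single bond, and C7-C9 drops to a single bond. C2-O4 rises to a double bond and gives the ketone carbonyl, while C6-C7 rises to a double bond and gives a terminal vinyl group.

B: What does the product look like?

A: The product is `[CH2:6]=[CH:7][C@@H:9]([CH2:8][C:2](C)=[O:4])C(OC)OC`. C9 bears the acetal carbon, the vinyl group through C7, the methylene carbon C8 and a hydrogen, and it is a stereocentre as drawn. C8 is joined to the ketone carbon C2, which keeps its methyl group. Nothing leaves the molecule, and reactant and product are isomers.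

B: How high is the barrier?

A: Energies are electronic, at B3LYP-D3(BJ)/def2-SVP; the barrier is counted from the minimum at the reactant end of the path; each number in a solvent rests on single points at the gas-phase geometries and is set against the gas phase; 0.5 kcal/mol or less counts as about the same. The calculation gives a barrier of 28.7 kcal/mol in the gas phase.

B: In acetonitrile the conductor-like model lowers the barrier by 1.0 kcal/mol and SMD lowers it by 0.5 kcal/mol: the second counts as about the same as in the gas phase.

A: The acetal carbon on C9 stands outside the six reacting atoms.

B: In toluene the conductor-like model lowers the barrier by 0.5 kcal/mol and SMD lowers it by 0.2 kcal/mol: both count as about the same as in the gas phase.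

A: The methyl group on C2 stands outside them too.

B: In the conductor-like model the barrier comes out about the same in acetonitrile and in toluene: 0.5 kcal/mol apart.

A: By charge is meant the IAO charge.

B: The labelled atoms are, as drawn, the allyl carbons C6, C7 and C9, the vinyl carbons C2 and C8, and the ether oxygen O4, and at them C8-C9 forms, O4-C6 breaks, C2-O4 and C6-C7 rise to double bonds, and C8-C2 and C7-C9 drop to single bonds.

A: Signs aside, the labelled atoms bear 0.15 e more charge at the transition state than at the reactant end of the path. Take 100 steps computed alike whose labelled atoms bear over 0.10 e more charge, signs aside, at the transition state: acetonitrile in the conductor-like model lowers the barrier in 64 of them, leaves it about the same in 20 and raises it in 16; this step is among the 64 with the lower barrier; in SMD acetonitrile leaves this step's barrier about the same.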